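The question is what happens, bond by bond, in the step `CCOC(C)(C)[C:2]#[CH:3].C1CO[BH:1]O1>>CCOC(C)(C)/[CH:2]=[CH:3]/[B:1]1OCCO1`, and how high its barrier is.

C3 is the end carbon of the triple bond and carries one hydrogen. Its neighbour C2 is joined to a carbon that bears two methyl groups and an ethoxy group. B1 stands in a ring between two oxygen atoms and carries H1. The step drawn here, read from left to right, is a hydroboration of an alkyne by a free monomeric borane, boron and hydrogen adding to one side over four centres. Partner A is `[CH:3]#[C:2]C(C)(C)OCC`, which bears C2 and C3, and partner B is `[BH:1]1OCCO1`, which bears B1 and H1.

The drawing fixes the changes: boron ends up on C3 and H1 ends up on C2. Two bonds form, C3-B1 and C2-H1, one breaks, B1-H1, and the triple bond C3-C2 becomes a double bond. Three questions stay open from the structures alone. How far has each bond come at the transition state? Which partner gives up electrons? What does it cost to bend each partner into shape?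

To measure how far a bond has come, bond orders are Wiberg bond orders in the IAO basis and charges are IAO charges, at B3LYP-D3(BJ)/def2-SVP. Start with the geometry: the optimised saddle point has C3-B1 at 1.77 Å and C2-H1 at 1.70 Å and B1-H1 at 1.26 Å at the transition state. The forming bonds reach a C3-B1 distance of 1.55 Å at the product end of the path and a C2-H1 distance of 1.10 Å, and the breaking bond starts from a B1-H1 distance of 1.20 Å at the reactant end of the path. In terms of bond order, C3-B1 stands at 52% of its change in bond order at the transition state, C2-H1 stands at 17% of its change in bond order and B1-H1 stands at 30% of its change in bond order. At the transition state, C2-H1 is less advanced than C3-B1, and at the transition state, B1-H1 is less advanced than C3-B1. On average the three forming and breaking bonds stand at 33% of their change in bond order at the transition state, and this is an early transition state. The path has a single stage.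

Now the flow of electrons between the partners. In the calculation, partner A has given up 0.22 e of charge at the transition state and partner B has taken up 0.22 e of charge at the transition state. On the orbital side, the gap from the HOMO of partner A to the LUMO of partner B at B3LYP-D3(BJ)/def2-SVP, 8.0 eV, is smaller than the gap from the HOMO of partner B to the LUMO of partner A at B3LYP-D3(BJ)/def2-SVP, 8.6 eV.

Next comes the cost of bending. Energies enter here, and what follows is electronic energy with zero-point energy at ωB97M-V/def2-TZVP on geometries from B3LYP-D3(BJ)/def2-SVP in the gas phase, with each barrier counted from the separated molecules, wherever nothing else is named. For the two partners, the electronic distortion energy of partner A at B3LYP-D3(BJ)/def2-SVP in the gas phase, 8.9 kcal/mol, is smaller than that of partner B, 27.4 kcal/mol. At the transition state itself, the 8.9 kcal/mol of electronic energy to distort partner A, the 27.4 kcal/mol of electronic energy to distort partner B and the electronic interaction energy of -8.5 kcal/mol between them add up to the barrier of 27.8 kcal/mol in electronic energy above the separated molecules at B3LYP-D3(BJ)/def2-SVP in the gas phase.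

Now the height of the step itself. The calculation gives a 30.2 kcal/mol barrier at ωB97M-V/def2-TZVP//B3LYP-D3(BJ)/def2-SVP in the gas phase, in electronic energy with zero-point energy, above the separated molecules. Where does the step end? It ends with a -46.5 kcal/mol reaction energy at ωB97M-V/def2-TZVP//B3LYP-D3(BJ)/def2-SVP in the gas phase, in electronic energy with zero-point energy, between the separate, relaxed molecules of the two sides.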